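Let us put the step on the board: `O=[C:2]=[C:1](F)F.CC(C)[C:9]#[C:7]C(F)(F)F>>CC(C)[C:9]1=[C:7](C(F)(F)F)[C:1](F)(F)[C:2]1=O`.

Two bonds have to be made here, C1-C7 and C2-C9. Of the bonds already drawn, C1-C2 drops to a single bond and C9-C7 drops to a double bond. In `O=[C:2]=[C:1](F)F`, C1 and C2 are joined by a double bond; C1 holds the two fluorines and C2 holds the oxygen. In `CC(C)[C:9]#[C:7]C(F)(F)F`, C7 and C9 are joined by a triple bond; C7 carries the trifluoromethyl group and C9 carries the isopropyl group. C7 is joined to C1 and C9 is joined to C2, so a ring of four carbons closes, with the oxygen on C2 and the two fluorines on C1. The step drawn here, read from left to right, is a [2+2] cycloaddition of a ketene with an alkyne to a cyclobutenone.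

We locate the saddle point and the minima on both sides by optimisation at B3LYP-D3(BJ)/def2-SVP, and those structures stay on the board for everything that comes now. Each other level we use is a single point on them. Here the level is B3LYP-D3(BJ)/def2-SVP in the gas phase, energies are told in electronic energy and a barrier is measured from the separated molecules, save where something else is named. Several questions stand open. What does each of the other levels do to the barrier? How high is the barrier at each of the three levels, and what is the reaction energy at each?

We take the levels one functional after another, and we begin with the one that shares its basis set with the reference. With B3LYP-D3(BJ)/def2-SVP as the reference, B3LYP/def2-SVP//B3LYP-D3(BJ)/def2-SVP gives a barrier, counted from the separated molecules, that is 6.8 kcal/mol higher, in electronic energy in the gas phase. Now we keep the structures again and take the remaining level. With B3LYP-D3(BJ)/def2-SVP as the reference, M06-2X/def2-TZVP//B3LYP-D3(BJ)/def2-SVP gives a barrier, counted from the separated molecules, that is 5.3 kcal/mol higher, in electronic energy in the gas phase.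

With both shifts on the board, we write down the barriers themselves. We start from the reference, where the calculation gives a barrier of 5.1 kcal/mol at B3LYP-D3(BJ)/def2-SVP in the gas phase, in electronic energy, above the separated molecules. Next to it we write a barrier of 11.9 kcal/mol at B3LYP/def2-SVP//B3LYP-D3(BJ)/def2-SVP in the gas phase, in electronic energy, above the separated molecules. The third barrier on the board is a barrier of 10.4 kcal/mol at M06-2X/def2-TZVP//B3LYP-D3(BJ)/def2-SVP in the gas phase, in electronic energy, above the separated molecules.

The other end of the path has a number of its own at each level. What separates the ring product from the two starting molecules? The reference entry is a -74.2 kcal/mol reaction energy at B3LYP-D3(BJ)/def2-SVP in the gas phase, in electronic energy, between the separate, relaxed molecules of the two sides. Beside it stands a -68.0 kcal/mol reaction energy at B3LYP/def2-SVP//B3LYP-D3(BJ)/def2-SVP in the gas phase, in electronic energy, between the separate, relaxed molecules of the two sides. The last entry on the board is a -69.6 kcal/mol reaction energy at M06-2X/def2-TZVP//B3LYP-D3(BJ)/def2-SVP in the gas phase, in electronic energy, between the separate, relaxed molecules of the two sides.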